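Before any number is trusted, what has to happen to the atoms? Between `O[C:9](O)=[O:7]` and `C=[CH:6][NH2:8]`, C9-N8 forms and O7-C6 forms, while N8-C6 breaks. The carbonyl bond C9-O7 drops to a single bond. The result is `C=[CH:6][O:7][C:9](O)(O)[NH2:8]`: the amino group has left the vinyl carbon for the carbonate carbon, and the oxygen has taken its place on C6.

What shape does the saddle point take? The reacting atoms C9, N8, C6 and O7 form a ring of four atoms there. The saddle point and the minima on both sides of it were optimised at B3LYP-D3(BJ)/def2-SVP in the gas phase; every other level enters as a single point on those structures.

A sceptic now has two things to ask. How high is the climb through that four-atom ring? And how far does the answer depend on the level that is named beside it? An energy means nothing until its convention is fixed: what follows is electronic energy at B3LYP-D3(BJ)/def2-SVP in the gas phase wherever nothing else is named, with each barrier counted from the separated molecules.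

With that settled, the geometry's own level assigns this saddle point a 65.4 kcal/mol barrier in electronic energy above the separated molecules at B3LYP-D3(BJ)/def2-SVP in the gas phase. What does a second level make of the same step? The first single-point evaluation yields a 65.8 kcal/mol barrier in electronic energy above the separated molecules at M06-2X/def2-TZVP//B3LYP-D3(BJ)/def2-SVP in the gas phase. And a third? From the other single-point evaluation comes a 64.7 kcal/mol barrier in electronic energy above the separated molecules at ωB97M-V/def2-TZVP//B3LYP-D3(BJ)/def2-SVP in the gas phase.

Three barriers stand side by side; how wide is each gap to the starting level? Taking the levels in the same order, set against B3LYP-D3(BJ)/def2-SVP, M06-2X/def2-TZVP//B3LYP-D3(BJ)/def2-SVP moves the barrier, counted from the separated molecules, by 0.3 kcal/mol, which counts as about the same, both in electronic energy in the gas phase. For the remaining level, set against B3LYP-D3(BJ)/def2-SVP, ωB97M-V/def2-TZVP//B3LYP-D3(BJ)/def2-SVP moves the barrier, counted from the separated molecules, by 0.7 kcal/mol, which counts as about the same, both in electronic energy in the gas phase.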